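`c1ccc(C[C@H:6]2[CH:1]=[CH:3][CH2:8]2)cc1`

C6-C8 breaks, and that is the one bond that goes away outright. C6-C1 rises to a double bond, C3-C8 rises to a double bond, and C1-C3 drops to a single bond. Nothing forms between atoms that were apart at the start: the four atoms already sit in one ring, and the change is a reshuffle inside it.

Note to self on the start: `[CH:3]1=[CH:1][C@H:6](Cc2ccccc2)[CH2:8]1` is a cyclobutene, with a four-membered carbon ring and one double bond in that ring. Its ring atoms are C6, C1, C3 and C8 in that order, with the double bond between C1 and C3. C6 carries the benzyl group and one hydrogen, and C8 carries two hydrogens. The phenyl ring and its linking carbon stay outside the set of changing bonds. For the Z-alkene path the start is drawn as `[CH:3]1=[CH:1][C@@H:6](Cc2ccccc2)[CH2:8]1`, the same ring with the opposite handedness at C6. The two starts are mirror images, and the hand drawn is arbitrary: either enantiomer can take either path.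

Both paths change the same four bonds. They part in the geometry about C6-C1 in the product. The E-alkene path runs `c1ccc(C[C@H:6]2[CH:1]=[CH:3][CH2:8]2)cc1>>c1ccc(C/[CH:6]=[CH:1]/[CH:3]=[CH2:8])cc1`. The Z-alkene path runs `c1ccc(C[C@@H:6]2[CH:1]=[CH:3][CH2:8]2)cc1>>c1ccc(C/[CH:6]=[CH:1]\[CH:3]=[CH2:8])cc1`. Either way the ring is gone and a chain stands in its place: C6, C1, C3 and C8 in a row, C8 now the methylene end of a diene and the benzyl group still on C6.

Open points for this pair. How high is the barrier on each path? What gap separates them? How far has C6-C8 come at each saddle point, and do the charges on C6 and C8 tell the two apart? What does each diene come to as a product?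

Take the saddle points next. As the yardstick for anything on bonds and atoms, the bond orders are of Wiberg's kind, in the IAO basis and the charges are IAO charges, at B3LYP-D3(BJ)/def2-SVP. Between ring and chain, the transition state is central in both paths.

Now the energies. Energies are given in electronic energy at ωB97M-V/def2-TZVP//B3LYP-D3(BJ)/def2-SVP in the gas phase, unless something else is named, and a barrier is counted from the reactant at its lowest located minimum. Where the ring opening ends, the calculation has a reaction energy of -9.8 kcal/mol in electronic energy between the separate, relaxed molecules of the two sides at ωB97M-V/def2-TZVP//B3LYP-D3(BJ)/def2-SVP in the gas phase on the E-alkene path. The other diene comes to a reaction energy of -8.3 kcal/mol in electronic energy between the separate, relaxed molecules of the two sides at ωB97M-V/def2-TZVP//B3LYP-D3(BJ)/def2-SVP in the gas phase on the Z-alkene path.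

Next the climb to each saddle point, with the two paths set against each other: going from the Z-alkene path to the E-alkene path lowers the barrier in electronic energy above the reactant at its lowest located minimum at ωB97M-V/def2-TZVP//B3LYP-D3(BJ)/def2-SVP in the gas phase by 5.5 kcal/mol, from 41.2 kcal/mol to 35.7 kcal/mol. The E-alkene path is favoured over the Z-alkene path, of the paths computed.

What in the saddle points goes with that gap? C6-C8 is the bond to inspect, with C6 and C8 as the atoms to watch. Side by side, the two paths are about the same in the share of its change in bond order that C6-C8 has made, the charge on C6 and the charge on C8, all at the transition state.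

Last line for later, the barriers once more, from the energies of the optimised structures: the barrier in electronic energy above the reactant at its lowest located minimum at B3LYP-D3(BJ)/def2-SVP in the gas phase on the Z-alkene path, 38.5 kcal/mol, is higher than that on the E-alkene path, 33.4 kcal/mol.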